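The two bonds at stake, labelled in `Cc1c[n:6][cH:2]o1>>Cc1c[nH:6][c-:2][o+]1`, are N6-H2, which forms, and C2-H2, which breaks. The steps of one class all share one pattern of changing bonds between the same elements; in this step a hydrogen-nitrogen bond forms and a carbon-hydrogen bond breaks; the members are steps that start from one molecule, taken from two public data sets and computed anew. Of a structure only the changing bonds, and which of them have an atom in common, decide on membership; 9 non-hydrogen atoms is the largest member's size. The reactant is an oxazole, a five-membered ring of three carbons, one nitrogen and one oxygen, with a methyl group on the ring carbon bonded to the oxygen. No atom of this molecule is drawn with a formal charge. C2 lies between N6 and the ring oxygen, and it carries H2, its one hydrogen. N6 carries no hydrogen in the reactant, and its two ring bonds run to C2 and to the ring carbon that bears a hydrogen. The two changing bonds have H2 as their common atom. Their other ends, C2 and N6, are directly bonded neighbours in the ring. The hydrogen therefore stays on the same side of the ring and ends up one atom along from where it began. In the product `Cc1c[nH:6][c-:2][o+]1`, N6 bears the former H2, and C2 bears no hydrogen and is drawn with a formal negative charge. The ring oxygen beside C2 is drawn with a formal positive charge, and the molecule as a whole stays neutral. B3LYP-D3(BJ)/def2-SVP, gas phase, for energies, geometries and harmonic frequencies alike; in this class one molecule passes through the saddle point, and both barriers count from the minimum at the reactant end of the path. At absolute zero the vibrations still hold energy, the zero-point energy; its change up to the saddle point corrects the electronic barrier. -4.0 kcal/mol: that is the correction of this step, whose barrier is 74.4 kcal/mol in electronic energy and 70.4 kcal/mol with zero-point energy. Over 197 counted steps of the class: a median correction of -3.7 kcal/mol, -4.3 kcal/mol to -3.2 kcal/mol for four in five; this step's correction lies inside that range. To estimate a further step of this class, take 3.7 kcal/mol off its electronic barrier and expect to be within 0.6 kcal/mol, as for at least four in five counted steps. Here: 74.4 kcal/mol less 3.7 kcal/mol leaves 70.7 kcal/mol, against 70.4 kcal/mol computed: 0.3 kcal/mol apart, inside the margin.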